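`C[Si](C)(C)[C-:1]([CH:4]=[CH2:2])[N+:5]#[C:6]C`

A trimethylsilyl group and a vinyl group sit on C1, the carbon with the formal negative charge; next to it stands N5 with the formal positive charge, and a methyl group sits on C6 at the other end of the triple bond from N5: `C[Si](C)(C)[C-:1]([CH:4]=[CH2:2])[N+:5]#[C:6]C>>C[Si](C)(C)[C:1]1=[CH:4][CH2:2][C:6](C)=[N:5]1`. The step drawn here, read from left to right, is a 1,5-electrocyclisation of a C-vinyl nitrile ylide. The starting molecule is an open chain of five heavy atoms, running C2, C4, C1, N5, C6, with the methylene end C2 at one terminus and C6 at the other. C2 is double-bonded to C4 and bears two hydrogens, and C6 is bonded to N5 and its methyl group. One bond is drawn as new: C6-C2 forms and joins the two ends of the chain. C4-C2 drops to a single bond, and C1-C4 rises to a double bond. C6-N5, a triple bond in the ylide, is a double bond in the product. The product is a neutral five-membered ring of four carbons and one nitrogen, in which C2 is a methylene carbon and C4 bears one hydrogen. Both barriers count from the reactant at its lowest located minimum, at B3LYP-D3(BJ)/def2-SVP in the gas phase, with geometries and harmonic frequencies of that level; in this class one molecule passes through the saddle point. The zero-point energy is the vibrational energy left at absolute zero; the saddle point's share less the starting point's is added to the electronic barrier. -0.7 kcal/mol: that is the correction of this step, whose barrier is 14.9 kcal/mol in electronic energy and 14.2 kcal/mol with zero-point energy. Four in five of 73 counted steps of the class show a correction from -0.6 kcal/mol to -0.3 kcal/mol, median -0.5 kcal/mol; this step's correction lies under that range. The rule to carry over: electronic barrier less 0.5 kcal/mol gives the barrier with zero-point energy, within 0.2 kcal/mol for at least four in five counted steps. Tried on this step: 14.9 kcal/mol with 0.5 kcal/mol taken off comes to 14.4 kcal/mol; the calculation gives 14.2 kcal/mol: 0.2 kcal/mol off, inside the margin; the margin is the greater distance from the median to an end of the range, so a step past the end nearer the median may still fall inside it.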